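What is the barrier of the cycloaddition of the ketene `C[CH:6]=[C:1]=O` with the aldehyde `COC([CH:3]=[O:8])OC` to give `COC(OC)[C@@H]1OC(=O)[C@H]1C`, and how does its value depend on the kind of energy quoted?

Start with the groups on the reacting atoms. C1 is the central ketene carbon and carries the ketene oxygen. C6 is the terminal ketene carbon and carries a methyl group and a hydrogen. C3 is the aldehyde carbon, doubly bonded to O8, and next to it stands the carbon with the two methoxy groups. Two bonds form, C6-C3 and C1-O8. C6-C1 drops to a single bond, and so does C3-O8. The product has a four-membered ring.

The forecaster reasoned that O8 would attack C1 first and that C6-C3 would close later. It assumed that zwitterionic character would develop along this path and that no Lewis acid or polar medium would be there to stabilize it. It expected the methyl group on C6 to raise the barrier slightly by damping the electrophilicity of C1. The dimethyl acetal group should make C3 more electrophilic and O8 less nucleophilic, and its net effect should be small. For the overall energy, the forecaster reasoned that two pi bonds would be traded for two sigma bonds and that an ester-type carbonyl would form. It expected the cost of the small ring to offset part of that gain.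

For the numbers that follow, the level is ωB97M-V/def2-TZVP//B3LYP-D3(BJ)/def2-SVP in the gas phase and the energies are given in electronic energy, unless something else is named; a barrier is counted from the separated molecules. The calculation assigns the step a 20.7 kcal/mol barrier in electronic energy above the separated molecules at ωB97M-V/def2-TZVP//B3LYP-D3(BJ)/def2-SVP in the gas phase. The blind forecast of 30.0 kcal/mol for the barrier in electronic energy above the separated molecules at ωB97M-V/def2-TZVP//B3LYP-D3(BJ)/def2-SVP in the gas phase lies 9.3 kcal/mol over the calculated value.

Zero-point energy comes in next: going from electronic energy to electronic energy with zero-point energy at B3LYP-D3(BJ)/def2-SVP in the gas phase raises the barrier, counted from the separated molecules, by 1.8 kcal/mol. With this term the step has a 22.5 kcal/mol barrier in electronic energy with zero-point energy above the separated molecules at ωB97M-V/def2-TZVP//B3LYP-D3(BJ)/def2-SVP in the gas phase.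

Enthalpy is the next kind of energy, and here the step shows a 21.7 kcal/mol barrier in enthalpy above the separated molecules at ωB97M-V/def2-TZVP//B3LYP-D3(BJ)/def2-SVP in the gas phase. The enthalpy of activation is the heat that must go in, at constant pressure, to carry the separated molecules to the saddle point.

Passing to free energy, the calculation finds a 35.2 kcal/mol barrier in free energy (harmonic, 1 atm) above the separated molecules at ωB97M-V/def2-TZVP//B3LYP-D3(BJ)/def2-SVP in the gas phase. Going from electronic energy to free energy (harmonic, 1 atm) at B3LYP-D3(BJ)/def2-SVP in the gas phase raises the barrier, counted from the separated molecules, by 14.6 kcal/mol. The treatment of the low modes comes next, and it yields a 35.8 kcal/mol barrier in free energy (low modes after Grimme, 1 atm) above the separated molecules at ωB97M-V/def2-TZVP//B3LYP-D3(BJ)/def2-SVP in the gas phase.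

A change of standard state gives a 33.4 kcal/mol barrier in free energy (harmonic, 1 M) above the separated molecules at ωB97M-V/def2-TZVP//B3LYP-D3(BJ)/def2-SVP in the gas phase and, with the low modes treated as before, a 33.9 kcal/mol barrier in free energy (low modes after Grimme, 1 M) above the separated molecules at ωB97M-V/def2-TZVP//B3LYP-D3(BJ)/def2-SVP in the gas phase.

For the step as a whole, the calculation arrives at a reaction energy in electronic energy between the separate, relaxed molecules of the two sides at ωB97M-V/def2-TZVP//B3LYP-D3(BJ)/def2-SVP in the gas phase that comes to -39.3 kcal/mol. The blind forecast of -20.0 kcal/mol for the reaction energy in electronic energy between the separate, relaxed molecules of the two sides at ωB97M-V/def2-TZVP//B3LYP-D3(BJ)/def2-SVP in the gas phase lies 19.3 kcal/mol over the calculated value.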